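In `CC(C)(C)/[CH:8]=[CH:5]/[CH2:9][N:4]=[N+:1]=[N-:6]>>CC(C)(C)[C@@H:8]([CH:5]=[CH2:9])[N:6]=[N+:1]=[N-:4]`, a tert-butyl group sits on C8 at one end of the trans double bond, C5 at the other end carries one hydrogen, and beside C5 stands the methylene carbon C9, which holds the azide group through N4. As drawn, from left to right, this step is a [3,3]-sigmatropic shift of an allylic azide (Winstein rearrangement). The azide chain runs N4, N1, N6: N1 in the middle bears the formal positive charge and N6, the free end, bears the formal negative charge. The product `[CH2:9]=[CH:5][C@@H:8]([N:6]=[N+:1]=[N-:4])C(C)(C)C` is an isomer of the reactant `CC(C)(C)/[CH:8]=[CH:5]/[CH2:9][N:4]=[N+:1]=[N-:6]`. The new bond N6-C8 forms and N4-C9 breaks. C5-C8 drops to a single bond, and C9-C5 rises to a double bond. In the product, C8 is a stereocentre bearing the tert-butyl group, one hydrogen, C5 and the azide group through N6. C9 is the terminal methylene carbon of the vinyl group on C8. N4 is the free end of the azide group and bears the formal negative charge. No structure was relaxed in a solvent model: each such model acts on the gas-phase geometries as they are; one level serves throughout, B3LYP-D3(BJ)/def2-SVP, and the energies are electronic; barriers are heights above the reactant at its lowest located minimum. For this step the calculation gives a barrier of 23.5 kcal/mol in the gas phase and of 22.0 kcal/mol in a conductor-like polarizable continuum model of acetonitrile, and the shift is -1.5 kcal/mol. Taking the 140 counted steps of the class together, the median of the shifts is -1.7 kcal/mol, and -2.6 kcal/mol to -0.7 kcal/mol is the span of eight in ten; this step belongs to those counted and lies within that span. Where a further step of this class comes in, to get the barrier in the conductor-like model of acetonitrile, take 1.7 kcal/mol off the one in the gas phase; the margin on that is 1.0 kcal/mol (so far does the span reach from its median); the margin takes up the spread of the shift: how near a continuum model comes to a real solvent is another matter; more than half of the median shift is margin here (1.0 kcal/mol of 1.7 kcal/mol): the direction carries to a further step, the size much less so. Worked through for this step, 23.5 kcal/mol less 1.7 kcal/mol equals 21.8 kcal/mol, while the conductor-like model of acetonitrile gives 22.0 kcal/mol; the two lie 0.2 kcal/mol apart, inside the margin; the barrier in the gas phase, left as it is, lies 1.5 kcal/mol from the value computed in the conductor-like model of acetonitrile.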